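`COC(=O)C[C@:2]1(C)[CH2:3][O:6][C:5]1=O`

A four-membered ring holds the reacting atoms. C2 is a ring carbon that bears a methyl group and a methylene leading to a methyl ester. C2 is bonded in the ring to C3, a methylene, and to C5, the carbonyl carbon. O6 closes the ring between C3 and C5.

What happens to this ring? The reaction as drawn is `COC(=O)C[C@:2]1(C)[CH2:3][O:6][C:5]1=O>>COC(=O)C[C:2](C)=[C:5]=O.[CH2:3]=[O:6]`.

As drawn, from left to right, this step is a [2+2] cycloreversion of a beta-lactone to a ketene and a carbonyl compound.

Which bonds change? Two bonds break, C2-C3 and O6-C5. C2-C5 rises to a double bond. C3-O6 rises to a double bond.

What should this cost, judging from the structures alone? The forecaster reasoned that opening the four-membered ring would lower the cost. It judged that the two new double bonds would still fall short of the two single bonds lost, so the step should be uphill. The forecaster reasoned that the barrier would be the barrier of the reverse addition plus that energy cost.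

How high is the saddle point? Barriers are counted from the reactant at its lowest located minimum; unless something else is named they are given in electronic energy, in the gas phase, at ωB97M-V/def2-TZVP//B3LYP-D3(BJ)/def2-SVP. The calculation gives a barrier of 66.5 kcal/mol in electronic energy above the reactant at its lowest located minimum at ωB97M-V/def2-TZVP//B3LYP-D3(BJ)/def2-SVP in the gas phase. The blind forecast of 54.0 kcal/mol for the barrier in electronic energy above the reactant at its lowest located minimum at ωB97M-V/def2-TZVP//B3LYP-D3(BJ)/def2-SVP in the gas phase lies 12.5 kcal/mol under the calculated value.

What happens to that figure as the kind of energy changes? The first move away from the bare electronic energy adds the zero-point term. That gives a barrier of 63.4 kcal/mol in electronic energy with zero-point energy above the reactant at its lowest located minimum at ωB97M-V/def2-TZVP//B3LYP-D3(BJ)/def2-SVP in the gas phase. Next the calculation has a barrier of 63.8 kcal/mol in enthalpy above the reactant at its lowest located minimum at ωB97M-V/def2-TZVP//B3LYP-D3(BJ)/def2-SVP in the gas phase. The enthalpy of activation is the difference in heat content between saddle point and reactant. Going from electronic energy to enthalpy at B3LYP-D3(BJ)/def2-SVP in the gas phase lowers the barrier, counted from the reactant at its lowest located minimum, by 2.7 kcal/mol. One move further comes a barrier of 62.3 kcal/mol in free energy (harmonic, 1 atm) above the reactant at its lowest located minimum at ωB97M-V/def2-TZVP//B3LYP-D3(BJ)/def2-SVP in the gas phase. A different treatment of the low modes brings a barrier of 62.9 kcal/mol in free energy (low modes after Grimme, 1 atm) above the reactant at its lowest located minimum at ωB97M-V/def2-TZVP//B3LYP-D3(BJ)/def2-SVP in the gas phase. Changing the standard state of that count leaves a barrier of 62.9 kcal/mol in free energy (low modes after Grimme, 1 M) above the reactant at its lowest located minimum at ωB97M-V/def2-TZVP//B3LYP-D3(BJ)/def2-SVP in the gas phase.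

Where does the count begin? All of these figures start from the reactant's lowest minimum. The path of this step starts at a minimum of its own. From there the calculation has a barrier of 64.2 kcal/mol in electronic energy above the minimum at the reactant end of the path at ωB97M-V/def2-TZVP//B3LYP-D3(BJ)/def2-SVP in the gas phase.

Where does the step lead? The path ends at a minimum as well. Between its two ends the calculation arrives at a reaction energy in electronic energy between the minima at the two ends of the path at ωB97M-V/def2-TZVP//B3LYP-D3(BJ)/def2-SVP in the gas phase that comes to 36.3 kcal/mol. Beside it stands a reaction energy in electronic energy between the minima at the two ends of the path at B3LYP-D3(BJ)/def2-SVP in the gas phase that comes to 33.5 kcal/mol. Once the two products are apart, the count is a reaction energy in electronic energy between the separate, relaxed molecules of the two sides at ωB97M-V/def2-TZVP//B3LYP-D3(BJ)/def2-SVP in the gas phase that comes to 42.1 kcal/mol. The blind forecast of 29.0 kcal/mol for the reaction energy in electronic energy between the separate, relaxed molecules of the two sides at ωB97M-V/def2-TZVP//B3LYP-D3(BJ)/def2-SVP in the gas phase lies 13.1 kcal/mol under the calculated value.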